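`CC(=O)c1ccc([CH2:3][S:2][S@@:8](C)=[O:7])cc1`

The left side is one molecule, a thiosulfinate. Its carbon C3 is a methylene carbon on a benzene ring that carries an acetyl group para to it, and one of the two hydrogens on C3 is named H3. The remaining neighbour of C3 is S2, a sulfur with two single bonds, one to C3 and one to S8. S8 carries a methyl group and the oxygen O7, drawn doubly bonded, and it is a stereocentre as drawn. The reaction is `CC(=O)c1ccc([CH2:3][S:2][S@@:8](C)=[O:7])cc1>>CC(=O)c1ccc([CH:3]=[S:2])cc1.C[S:8][OH:7]`. As drawn, from left to right, this step is a syn elimination of a thiosulfinate over five centres, giving a thiocarbonyl compound and a sulfenic acid.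

The thiocarbonyl product is `CC(=O)c1ccc([CH:3]=[S:2])cc1`, where C3 has the benzene ring, one hydrogen and S2 as its neighbours. The sulfenic acid is `C[S:8][OH:7]`, with the methyl group on S8, S8 joined to O7, and O7 carrying the former H3. The one new bond is H3-O7, as H3 passes from C3 to O7. H3-C3 breaks, and S2-S8 breaks. C3-S2 rises to a double bond, and S8-O7 drops to a single bond. The reacting atoms C3, S2, S8, O7 and H3 form a ring of five atoms at the transition state.

Each reaction energy is taken between the separate, relaxed molecules of the two sides; the geometries come from B3LYP-D3(BJ)/def2-SVP and stay the same at both levels; the energies are electronic, in the gas phase. The reaction energy of this step is 13.6 kcal/mol at B3LYP-D3(BJ)/def2-SVP, 20.8 kcal/mol at B3LYP-D3(BJ)/def2-TZVP; the shift is +7.2 kcal/mol. Within the class, over 83 counted steps, the median shift is +7.1 kcal/mol, with eight of ten between +5.6 kcal/mol and +8.2 kcal/mol; this step, one of those counted, lies inside that span. For a further step in this class, add 7.1 kcal/mol to the value at B3LYP-D3(BJ)/def2-SVP, and the result estimates its reaction energy at B3LYP-D3(BJ)/def2-TZVP, allowing 1.5 kcal/mol (how far the span above reaches from its median); that margin is on the change of level alone. This step by the rule: 13.6 kcal/mol plus 7.1 kcal/mol comes to 20.7 kcal/mol; the value computed at B3LYP-D3(BJ)/def2-TZVP is 20.8 kcal/mol, a gap of 0.1 kcal/mol, inside the margin.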